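`[CH2:5]=[N+:7]=[N-:2].C/[CH:4]=[CH:3]/Sc1ccccc1`

Start with the alkene and read it as drawn. C3 carries a sulfur atom, and that sulfur carries a phenyl ring. C4 carries a methyl group, and each of these two alkene carbons also has one hydrogen. Now its partner: C5 is a methylene end with two hydrogens, N7 in the middle bears the formal plus charge, and N2 at the outer end bears the formal minus charge. Here is the whole reaction, with those labels on the atoms: `[CH2:5]=[N+:7]=[N-:2].C/[CH:4]=[CH:3]/Sc1ccccc1>>C[C@H:4]1[N:2]=[N:7][CH2:5][C@@H:3]1Sc1ccccc1`.

What has happened between the two sides? Read round the product. C3 is bonded to C4, C4 to N2, N2 to N7, N7 to C5, and C5 back to C3, so the product is a five-membered ring with two adjacent nitrogens. Which end has gone where? The methylene carbon C5 sits on the sulfur-bearing C3, and the outer nitrogen N2 sits on the methyl-bearing C4. The sulfur stays on C3 and the methyl group stays on C4, and no hydrogen moves. How many bonds form? Two, and you can name them: C5-C3 and N2-C4. What happens to the old double bonds? C5-N7 drops to a single bond, and C3-C4 drops to a single bond. N7-N2 is drawn double on both sides, and the formal charges of the partner are gone from the product. At the saddle point, C3, C4, N2, N7 and C5 make up a ring of five atoms.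

How high is the pass to that saddle point?

Energies are electronic, at B3LYP-D3(BJ)/def2-SVP; the barrier is counted from the complex of the two partners; each number in a solvent rests on single points at the gas-phase geometries and is set against the gas phase; 0.5 kcal/mol or less counts as about the same. The calculation gives this addition a barrier of 18.7 kcal/mol in the gas phase. The conductor-like model lowers the barrier by 0.8 kcal/mol in acetonitrile and lowers it by 0.4 kcal/mol in toluene: the second counts as about the same as in the gas phase. SMD lowers the barrier by 1.4 kcal/mol in acetonitrile and lowers it by 0.7 kcal/mol in toluene. Between the conductor-like model and SMD the barrier differs most for acetonitrile: by 0.6 kcal/mol, SMD's being the lower. By charge is meant the IAO charge. The labelled atoms are the sulfur-bearing carbon C3, the methyl-bearing carbon C4, the methylene carbon C5, the middle nitrogen N7 and the outer nitrogen N2: at them C5-C3 forms, N2-C4 forms, C5-N7 drops to a single bond and C3-C4 drops to a single bond. At the transition state the labelled atoms bear 0.30 e less charge, signs aside, than at the reactant end of the path. Take 100 steps computed alike whose labelled atoms bear over 0.10 e less charge, signs aside, at the transition state: acetonitrile in the conductor-like model lowers the barrier in 31 of them, leaves it about the same in 37 and raises it in 32; this step is among the 31 with the lower barrier; in SMD acetonitrile lowers this step's barrier.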